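In `OC[c:10]1[n:11][n:6][cH:9][n:1][n:3]1.[CH:5]#[CH:4]>>OC[C@:10]12[N:11]=[N:6][C@H:9]([N:1]=[N:3]1)[CH:4]=[CH:5]2`, two bonds have to be made, C10-C5 and C9-C4.

The step drawn here, read from left to right, is a Diels-Alder reaction of an azine with an alkyne.

What are the two molecules? The azine `OC[c:10]1[n:11][n:6][cH:9][n:1][n:3]1` is a ring of six atoms, four nitrogens and two carbons, with C10 and C9 standing opposite each other. C10 bears a hydroxymethyl group and C9 a hydrogen. The alkyne `[CH:5]#[CH:4]` is ethyne: C5 and C4 are joined by a triple bond, and each bears a hydrogen.

Does any bond have to break? None is drawn as breaking. Bonds of the ring change their order instead: C10-N3, N1-C9, C10-N11 and N6-C9 each drop to a single bond, while N3-N1 and N11-N6 each rise to a double bond. C5-C4 becomes a double bond.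

What is new in the product? `OC[C@:10]12[CH:5]=[CH:4][C@H:9]([N:6]=[N:11]1)[N:1]=[N:3]2` has a bicyclic skeleton with C10 and C9 as bridgeheads, linked by three bridges of two atoms each. C10 now bears the hydroxymethyl group, N3, N11 and C5; C9 bears its hydrogen, N1, N6 and C4.

Barriers from the separated molecules, in electronic energy, in the gas phase, on geometries optimised at B3LYP-D3(BJ)/def2-SVP.

This step's barrier reads 10.7 kcal/mol at B3LYP-D3(BJ)/def2-SVP and 14.1 kcal/mol at B3LYP-D3(BJ)/def2-TZVP, a move by +3.4 kcal/mol. Over 182 steps of the class, computed alike, that change has a median of +3.0 kcal/mol; its middle eight tenths run from +2.5 kcal/mol to +4.0 kcal/mol: this step lies inside that span. What carries over to a next step computed alike is the barrier at B3LYP-D3(BJ)/def2-SVP plus the class's median, with an allowance of 1.0 kcal/mol, as an estimate of the barrier at B3LYP-D3(BJ)/def2-TZVP: in the class itself that held for eight of ten or more of the steps. With no median added, this step's two barriers, 10.7 kcal/mol and 14.1 kcal/mol, are 3.4 kcal/mol apart; counting the median in, the sum is 13.7 kcal/mol, the distance 0.4 kcal/mol: within the allowance. This step belongs to the 182 steps counted.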